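`O=[C:4]1N[CH2:3]1.N=[C:8]=[CH2:1]`

I start with the ring of four atoms in which the bonds change at the saddle point: C1, C4, C3 and C8. I check where each one comes from. C3 and C4 sit in the three-membered ring of `O=[C:4]1N[CH2:3]1`, where C4 carries the carbonyl oxygen and C3 is the methylene group. C1 and C8 belong to `N=[C:8]=[CH2:1]`, where C1 is the methylene end and C8 is the central carbon that carries the nitrogen.

Now the bookkeeping. C3-C4 breaks. C3-C8 forms. C1-C4 forms. C1-C8 drops from a double to a single bond. So the two carbons of the second molecule go in between C3 and C4, and the small ring opens into the five-membered ring of `[H]/N=[C:8]1/[CH2:1][C:4](=O)N[CH2:3]1`. That is the whole step as drawn.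

I need an energy now, and I fix the convention once: unless something else is named, an energy here is an electronic energy at B3LYP-D3(BJ)/def2-SVP in the gas phase, and a barrier is counted from the separated molecules. The geometries come from that same level.

How high is the climb to this saddle point? The calculation gives a 33.9 kcal/mol barrier in electronic energy above the separated molecules at B3LYP-D3(BJ)/def2-SVP in the gas phase.

What does the number do when I keep the structures and change only the level? I take the same functional next. The calculation gives a 38.5 kcal/mol barrier in electronic energy above the separated molecules at B3LYP/def2-SVP//B3LYP-D3(BJ)/def2-SVP in the gas phase. As for the shift, going from B3LYP-D3(BJ)/def2-SVP to B3LYP/def2-SVP//B3LYP-D3(BJ)/def2-SVP, in electronic energy in the gas phase, raises the barrier, counted from the separated molecules, by 4.6 kcal/mol.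

Then the other functional, with its own basis set. Here the calculation gives a 34.8 kcal/mol barrier in electronic energy above the separated molecules at ωB97M-V/def2-TZVP//B3LYP-D3(BJ)/def2-SVP in the gas phase. Which way does that one go against the starting level? I note that going from B3LYP-D3(BJ)/def2-SVP to ωB97M-V/def2-TZVP//B3LYP-D3(BJ)/def2-SVP, in electronic energy in the gas phase, moves the barrier, counted from the separated molecules, by 0.9 kcal/mol, which counts as about the same.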